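Exam question: for the step `COc1ccccc1[S@:1](=[O:7])[S:4][CH:3](C)C>>COc1ccccc1[S:1][OH:7].C[C:3](C)=[S:4]`, how high is the barrier, and which numbers can that word stand for?

H3-O7 forms, H3-C3 breaks and S4-S1 breaks. In the drawn structures, C3-S4 also rises to a double bond and S1-O7 drops to a single bond. S1 keeps O7, which now carries the former H3, and C3 keeps S4. At the transition state, the reacting atoms H3, O7, S1, S4 and C3 form a ring of five atoms.

As drawn, from left to right, this step is a syn elimination of a thiosulfinate over five centres, giving a thiocarbonyl compound and a sulfenic acid.

Four questions are open. How high does the saddle point stand? Does that number stay the same when the kind of energy changes? From which minimum is the climb counted? Where does the step lead?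

For this answer, the level is ωB97M-V/def2-TZVP//B3LYP-D3(BJ)/def2-SVP in the gas phase, the energies are given in electronic energy and a barrier is counted from the reactant at its lowest located minimum, unless something else is named. The saddle point of the reaction stands at a barrier of 28.6 kcal/mol at ωB97M-V/def2-TZVP//B3LYP-D3(BJ)/def2-SVP in the gas phase, in electronic energy, above the reactant at its lowest located minimum.

Zero-point energy is the vibrational energy that a molecule keeps even in its lowest vibrational state. With this term included, the climb comes out as a barrier of 24.7 kcal/mol at ωB97M-V/def2-TZVP//B3LYP-D3(BJ)/def2-SVP in the gas phase, in electronic energy with zero-point energy, above the reactant at its lowest located minimum. For the same change in the kind of energy, at B3LYP-D3(BJ)/def2-SVP in the gas phase, electronic energy with zero-point energy in place of electronic energy lowers the barrier, counted from the reactant at its lowest located minimum, by 3.9 kcal/mol.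

Enthalpy is the next kind, and the calculation places the saddle point at a barrier of 24.6 kcal/mol at ωB97M-V/def2-TZVP//B3LYP-D3(BJ)/def2-SVP in the gas phase, in enthalpy, above the reactant at its lowest located minimum. The matching shift is also available: at B3LYP-D3(BJ)/def2-SVP in the gas phase, enthalpy in place of electronic energy lowers the barrier, counted from the reactant at its lowest located minimum, by 4.0 kcal/mol.

Free energy comes next, and the harmonic treatment yields a barrier of 25.0 kcal/mol at ωB97M-V/def2-TZVP//B3LYP-D3(BJ)/def2-SVP in the gas phase, in free energy (harmonic, 1 atm), above the reactant at its lowest located minimum. Its shift reads the same way: at B3LYP-D3(BJ)/def2-SVP in the gas phase, free energy (harmonic, 1 atm) in place of electronic energy lowers the barrier, counted from the reactant at its lowest located minimum, by 3.6 kcal/mol. The treatment of the low modes is a further choice, and the Grimme scheme brings a barrier of 24.8 kcal/mol at ωB97M-V/def2-TZVP//B3LYP-D3(BJ)/def2-SVP in the gas phase, in free energy (low modes after Grimme, 1 atm), above the reactant at its lowest located minimum.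

The standard state is the last setting of this kind. With the molar state, the harmonic treatment brings a barrier of 25.0 kcal/mol at ωB97M-V/def2-TZVP//B3LYP-D3(BJ)/def2-SVP in the gas phase, in free energy (harmonic, 1 M), above the reactant at its lowest located minimum. The Grimme scheme with that state brings a barrier of 24.8 kcal/mol at ωB97M-V/def2-TZVP//B3LYP-D3(BJ)/def2-SVP in the gas phase, in free energy (low modes after Grimme, 1 M), above the reactant at its lowest located minimum.

The count has one further setting, its starting point. A second zero enters with the path itself, and the saddle point then carries a barrier of 28.6 kcal/mol at ωB97M-V/def2-TZVP//B3LYP-D3(BJ)/def2-SVP in the gas phase, in electronic energy, above the minimum at the reactant end of the path.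

That leaves the question of where the step leads. The step ends with a 7.2 kcal/mol reaction energy at ωB97M-V/def2-TZVP//B3LYP-D3(BJ)/def2-SVP in the gas phase, in electronic energy, between the minima at the two ends of the path. The path also shows a -1.1 kcal/mol reaction energy at B3LYP-D3(BJ)/def2-SVP in the gas phase, in electronic energy, between the minima at the two ends of the path.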